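`O=[C:4]1[CH:8]=[C:5](c2ccccc2)[C@H:1]1c1ccncc1`

The carbonyl carbon C4 of the four-membered ring is bonded to C1 on one side and to C8 on the other. C1 is the saturated ring carbon: it bears one hydrogen and a pyridine ring, attached through the carbon opposite the ring nitrogen, and it is a stereocentre. C5, the neighbour of C1, bears a phenyl group and stands in a double bond to C8, which carries one hydrogen. The reactant is thus a cyclobutenone with its two aryl groups on adjacent ring carbons. The step as drawn is `O=[C:4]1[CH:8]=[C:5](c2ccccc2)[C@H:1]1c1ccncc1>>O=[C:4]=[CH:8]/[C:5](c1ccccc1)=[CH:1]/c1ccncc1`. Across the arrow the ring is gone, and an open chain runs from the oxygen through C4, C8 and C5 to C1. No atom enters or leaves, and each hydrogen stays on its carbon, so this is the ring opening of one molecule. The single bond between the carbonyl carbon and the saturated carbon is the one that goes: C4-C1 breaks. C4 ends with two double bonds, one to oxygen and one to C8, so C4-C8 rises to a double bond and C4 becomes a ketene carbon. C8-C5 drops to a single bond, and C5-C1 rises to a double bond. C1 is then an alkene carbon and no longer a stereocentre. The product is a vinylketene, and its alkene carbons C5 and C1 hold the phenyl group and the pyridine ring. How high is the barrier to this opening?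

No structure was relaxed in a solvent: each number there rests on single points at the gas-phase geometries and is set against the gas phase; energies are electronic, at B3LYP-D3(BJ)/def2-SVP, the barrier counted from the minimum at the reactant end of the path; 0.5 kcal/mol or less counts as about the same. The calculation finds a barrier of 19.8 kcal/mol in the gas phase for this ring opening. At C4 the carbonyl oxygen stays bonded on both sides of the arrow. For acetonitrile, the conductor-like model raises the barrier by 1.7 kcal/mol; SMD raises it by 2.0 kcal/mol. At C1 the pyridine ring stays bonded on both sides of the arrow. For toluene, the conductor-like model raises the barrier by 1.0 kcal/mol; SMD raises it by 1.3 kcal/mol. At C5 the phenyl group likewise stays in place. Of the two solvents in the conductor-like model, acetonitrile gives the higher barrier, by 0.7 kcal/mol. The charges are IAO charges. The labelled atoms are the ring carbons C1, C4, C5 and C8 as drawn: C4-C1 breaks, C4-C8 rises to a double bond, C5-C1 rises to a double bond, and C8-C5 drops to a single bond. At the transition state the labelled atoms bear 0.18 e more charge, signs aside, than at the reactant end of the path. Of every 100 steps computed alike whose labelled atoms bear over 0.10 e more charge, signs aside, at the transition state, acetonitrile in the conductor-like model lowers the barrier in 62, leaves it about the same in 21 and raises it in 17: this step is one of the 17 with the higher barrier; in SMD acetonitrile raises this step's barrier.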